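`CC(C)(C)[CH:8]=[N+:5]=[N-:1].CO[C:7]#[CH:4]>>CO[C:7]1=[CH:4][N:1]=[N:5][C@@H:8]1C(C)(C)C`

`C[CH:8]=[N+:5]=[N-:1].CO[C:7]#[CH:4]>>CO[C:7]1=[CH:4][N:1]=[N:5][C@@H:8]1C`

The pair shown is made of two reactions of a single class: each time, from left to right as drawn, a 1,3-dipolar cycloaddition of a diazo compound to an alkyne.

Both members start from the same alkyne, with a methoxy group on C7 and a hydrogen on C4, and both use the same diazo unit of C8, N5 and N1, with N1 at its end. The left-hand side of each reaction holds two separate molecules, that alkyne and a diazo compound. The right-hand side holds one molecule, with a five-membered ring of C7, C4, N1, N5 and C8. Reading the drawings, I look for what is new: two bonds form, C8-C7 and N1-C4, and they close the ring. No connection between atoms is gone, but two bonds are drawn differently: C8-N5 is double on the left-hand side and single on the right-hand side, and C7-C4 is triple on the left-hand side and double on the right-hand side. The plus charge on N5 and the minus charge on N1 are gone from the right-hand side. The one group changed is the one on C8: tert-butyl in the tert-butyl member, methyl in the methyl member. On both sides of each reaction it sits directly on C8, an atom whose bonds change.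

Reactants and products keep the structures optimised at B3LYP-D3(BJ)/def2-SVP, at whichever level their energy is computed; gas phase and electronic energy are common to the four reaction energies; for both members the reaction energy is taken between the separate, relaxed molecules of the two sides, right-hand side less left-hand side; which member has the lower, that is the more negative, reaction energy is said only for differences above 1.0 kcal/mol. At B3LYP/def2-SVP, -59.5 kcal/mol is computed as the reaction energy of the tert-butyl member, -60.2 kcal/mol as that of the methyl member: a difference of 0.7 kcal/mol, too close to call. The tert-butyl member's reaction energy at B3LYP-D3(BJ)/def2-SVP amounts to -66.9 kcal/mol, the methyl member's to -65.8 kcal/mol; the tert-butyl member's reaction energy is the lower of the two, by 1.1 kcal/mol. Subtracting the tert-butyl member's reaction energy from the methyl member's gives the energy of a formal exchange: the methyl member's reaction forwards, the tert-butyl member's backwards. Between B3LYP/def2-SVP and B3LYP-D3(BJ)/def2-SVP the shifts in reaction energy are -7.4 kcal/mol for the tert-butyl member, -5.6 kcal/mol for the methyl member; the difference reads -0.7 kcal/mol at B3LYP/def2-SVP and +1.1 kcal/mol at B3LYP-D3(BJ)/def2-SVP and so changes by 1.8 kcal/mol. The count for this class covers 566 pairs built from 491 reactions: the median sizes are 6.8 kcal/mol for the shift of a reaction energy and 0.8 kcal/mol for the change of a difference; in eight pairs out of ten the change stays at 1.6 kcal/mol or less; ranking is possible at B3LYP/def2-SVP for 415 pairs: at B3LYP-D3(BJ)/def2-SVP the ranking comes out the same in 372, opposite in 7, too close to call in 36; this pair was itself counted for the class. For a pair of the class that was not counted, the difference at B3LYP/def2-SVP serves as the estimate at B3LYP-D3(BJ)/def2-SVP, to within 1.6 kcal/mol eight times out of ten; in 372 of the 415 ranked pairs the lower member stays the same; for a single reaction energy the median shift is 6.8 kcal/mol: at least twice a difference's 0.8 kcal/mol; agreement between the two settings is counted; the accuracy of either level is a separate matter. This pair's own difference changes by 1.8 kcal/mol between the two settings, outside the rule's 1.6 kcal/mol; at B3LYP/def2-SVP no lower member can be named, while at B3LYP-D3(BJ)/def2-SVP the tert-butyl member lies lower.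

How often such an estimate holds was counted on some computed cases of the class; for further cases it may hold less often.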